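What sits on the reacting atoms? In `N#CC[N:8]=[N+:4]=[N-:3]` a cyanomethyl group stands on N8, and N3 is the bare end of the nitrogen chain. In `CN(C)/[CH:2]=[CH:6]/C#N` C2 carries a dimethylamino group and C6 carries a cyano group.

Which bonds change? N8-C2 forms, N3-C6 forms, N8-N4 drops to a single bond, and C2-C6 drops to a single bond. The result is `CN(C)[C@@H:2]1[N:8](CC#N)[N:4]=[N:3][C@H:6]1C#N`, which holds a five-membered ring. As drawn, from left to right, this step is a 1,3-dipolar cycloaddition of an azide to an alkene.

What might one guess from these structures alone? The forecaster mistook C2 for the nucleophilic end, citing the lone pair of the amino group, which in fact makes C6 the nucleophilic end. On that mistaken premise, it took C6 for the electrophilic end, which is really C2. The forecaster reasoned that C2 should meet N8 and C6 should meet N3 in an uneven transition state with zwitterionic character. It expected that character to bring the barrier down, relative to plain alkenes. For the overall energy, the forecaster argued that two pi bonds should give way to two new single bonds. It judged that closing such a ring should be well downhill.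

How high is the saddle point? For everything that comes next, the level is ωB97M-V/def2-TZVP//B3LYP-D3(BJ)/def2-SVP in the gas phase, the energies are given in electronic energy and a barrier is counted from the separated molecules, unless something else is named. The calculation finds a barrier that comes to 15.5 kcal/mol in electronic energy above the separated molecules at ωB97M-V/def2-TZVP//B3LYP-D3(BJ)/def2-SVP in the gas phase. The blind forecast of 15.0 kcal/mol for the barrier in electronic energy above the separated molecules at ωB97M-V/def2-TZVP//B3LYP-D3(BJ)/def2-SVP in the gas phase lies 0.5 kcal/mol under the calculated value and counts as a hit.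

What becomes of this number in other kinds of energy? With zero-point energy, the step has a barrier that comes to 16.5 kcal/mol in electronic energy with zero-point energy above the separated molecules at ωB97M-V/def2-TZVP//B3LYP-D3(BJ)/def2-SVP in the gas phase.

The enthalpy of activation is the heat content of the saddle point minus that of the separated molecules, with vibrations and thermal motion counted in.

Enthalpy brings a barrier that comes to 15.9 kcal/mol in enthalpy above the separated molecules at ωB97M-V/def2-TZVP//B3LYP-D3(BJ)/def2-SVP in the gas phase. On the shift itself, the barrier, counted from the separated molecules, moves by 0.4 kcal/mol when enthalpy takes the place of electronic energy at B3LYP-D3(BJ)/def2-SVP in the gas phase: the two values count as about the same. Free energy brings a barrier that comes to 29.8 kcal/mol in free energy (harmonic, 1 atm) above the separated molecules at ωB97M-V/def2-TZVP//B3LYP-D3(BJ)/def2-SVP in the gas phase. The barrier, counted from the separated molecules, rises by 14.3 kcal/mol when free energy (harmonic, 1 atm) takes the place of electronic energy at B3LYP-D3(BJ)/def2-SVP in the gas phase. The low-mode treatment yields a barrier that comes to 30.4 kcal/mol in free energy (low modes after Grimme, 1 atm) above the separated molecules at ωB97M-V/def2-TZVP//B3LYP-D3(BJ)/def2-SVP in the gas phase. A change of standard state leads to a barrier that comes to 27.9 kcal/mol in free energy (harmonic, 1 M) above the separated molecules at ωB97M-V/def2-TZVP//B3LYP-D3(BJ)/def2-SVP in the gas phase. With the low-mode treatment, that standard state yields a barrier that comes to 28.5 kcal/mol in free energy (low modes after Grimme, 1 M) above the separated molecules at ωB97M-V/def2-TZVP//B3LYP-D3(BJ)/def2-SVP in the gas phase.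

What do other levels make of the same geometries? On the geometries optimised at B3LYP-D3(BJ)/def2-SVP, the saddle point's and those of the minima on both sides, the barrier in electronic energy above the separated molecules in the gas phase comes to 9.6 kcal/mol at B3LYP-D3(BJ)/def2-SVP, 16.0 kcal/mol at B3LYP/6-31G(d), 18.8 kcal/mol at M06-2X/def2-TZVP, 17.7 kcal/mol at ωB97X-D/def2-TZVP and 15.5 kcal/mol at ωB97M-V/def2-TZVP. Taken one at a time, going from B3LYP-D3(BJ)/def2-SVP to B3LYP/6-31G(d)//B3LYP-D3(BJ)/def2-SVP, in electronic energy in the gas phase, raises the barrier, counted from the separated molecules, by 6.4 kcal/mol. In the same way, going from B3LYP-D3(BJ)/def2-SVP to M06-2X/def2-TZVP//B3LYP-D3(BJ)/def2-SVP, in electronic energy in the gas phase, raises the barrier, counted from the separated molecules, by 9.2 kcal/mol. Likewise, going from B3LYP-D3(BJ)/def2-SVP to ωB97X-D/def2-TZVP//B3LYP-D3(BJ)/def2-SVP, in electronic energy in the gas phase, raises the barrier, counted from the separated molecules, by 8.1 kcal/mol.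

Where does the step lead? The path ends with a reaction energy of -13.0 kcal/mol in electronic energy between the minima at the two ends of the path at ωB97M-V/def2-TZVP//B3LYP-D3(BJ)/def2-SVP in the gas phase. The same path carries a reaction energy of -7.0 kcal/mol in electronic energy between the minima at the two ends of the path at B3LYP-D3(BJ)/def2-SVP in the gas phase. The two sides show a reaction energy of -20.3 kcal/mol in electronic energy between the separate, relaxed molecules of the two sides at ωB97M-V/def2-TZVP//B3LYP-D3(BJ)/def2-SVP in the gas phase. The blind forecast of -30.0 kcal/mol for the reaction energy in electronic energy between the separate, relaxed molecules of the two sides at ωB97M-V/def2-TZVP//B3LYP-D3(BJ)/def2-SVP in the gas phase lies 9.7 kcal/mol under the calculated value.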